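`C[C:3]1=[CH:8][CH:1]=[CH:4]C1.N#C[C:2]#[CH:7]`

The bonds of this step change in a ring of six atoms, C3, C8, C1, C4, C7 and C2, and the reaction as drawn carries a label on each of them: `C[C:3]1=[CH:8][CH:1]=[CH:4]C1.N#C[C:2]#[CH:7]>>C[C@:3]12C[C@H:4]([CH:1]=[CH:8]1)[CH:7]=[C:2]2C#N`.

As drawn, from left to right, this step is a Diels-Alder reaction with an alkyne as the dienophile.

What are the molecules on the two sides? On the left stands `C[C:3]1=[CH:8][CH:1]=[CH:4]C1`, a methylcyclopentadiene, which is a five-membered carbon ring. C3-C8 and C1-C4 are its two double bonds, C8-C1 is the single bond between them, and one methylene carbon links C3 to C4. Beside it stands `[CH:7]#[C:2]C#N`, cyanoacetylene, with C2-C7 as its carbon-carbon triple bond. On the right stands one molecule, `C[C@:3]12[CH:8]=[CH:1][C@H:4]([CH:7]=[C:2]1C#N)C2`, a bicyclic diene in which that methylene carbon bridges C3 and C4.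

Which bonds are new? Two of them: C3-C2 forms, and C4-C7 forms.

Which bonds are gone? No pair of atoms bonded on the left is parted on the right; what goes is multiple bonding. C3-C8 drops to a single bond, and C1-C4 drops to a single bond. C8-C1 rises to a double bond. C2-C7, triple on the left, stands as a double bond on the right.

What sits at the reacting atoms? C3 carries the methyl group and C2 the cyano group, and the new bond C3-C2 joins these two carbons. C4 and C7 each carry one hydrogen. In the product, C3 and C4 are drawn as stereocentres.

Both reaction energies are differences between the separate, relaxed molecules of the two sides, product side less reactant side; everything here is at B3LYP-D3(BJ)/def2-SVP in the gas phase, the geometries and harmonic frequencies too; in this class two molecules become one; 298.15 K, every species an ideal gas at 1 atm.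

The electronic reaction energy of this step, -38.2 kcal/mol, becomes -21.3 kcal/mol in free energy: the correction amounts to +16.9 kcal/mol.

By itself the entropy term is +13.7 kcal/mol: of two molecules' translation and rotation only one molecule's is left in the product; the rest of the correction, +3.2 kcal/mol, is zero-point energy and thermal enthalpy.

Whatever the class, over 22,021 computed steps in which two molecules become one, the largest with 28 non-hydrogen atoms, the median of the corrections is +18.1 kcal/mol and four in five fall between +16.1 kcal/mol and +19.7 kcal/mol; without a class to go by, the estimate is the electronic reaction energy plus 18.1 kcal/mol, give or take 2.0 kcal/mol. That margin comes from the classes counted, most of them cycloadditions, and does not hold for every class: many steps that join two molecules add only about 15 kcal/mol.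

For the 121 steps counted in this class alone the correction has a median of +16.6 kcal/mol and spans +15.6 kcal/mol to +19.0 kcal/mol in four cases of five; this step lies inside that range.

On a further step of the class the estimate of the reaction energy in free energy is its electronic reaction energy plus 16.6 kcal/mol, give or take 2.4 kcal/mol (how far that range reaches from its median); neither margin says how accurate a reaction energy is at this level: each measures the spread of the correction.

On this step, by the count of molecules alone, -38.2 kcal/mol plus 18.1 kcal/mol gives -20.1 kcal/mol, 1.2 kcal/mol from the computed -21.3 kcal/mol: inside the count's margin of 2.0 kcal/mol.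

By the class's rule the estimate is -38.2 kcal/mol plus 16.6 kcal/mol, or -21.6 kcal/mol: a gap of 0.3 kcal/mol to the computed -21.3 kcal/mol, inside that rule's margin of 2.4 kcal/mol; the nearer estimate is the class's.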